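Let us start with what is drawn on the board. We have `C[Si](C)(C)[C:9]([CH2:8][CH2:6][CH:7]=[CH2:5])=[CH2:3]`, a chain of six reacting carbons with a double bond at each end. C9 carries the trimethylsilyl group and is joined to the methylene C3 by a double bond and to the methylene C8 by a single bond. C7 bears only hydrogen and sits between C5 and C6. To reach `C[Si](C)(C)[C:9](=[CH2:8])[CH2:3][CH2:5][CH:7]=[CH2:6]`, C5-C3 forms and C6-C8 breaks. C9-C3 drops to a single bond and C5-C7 drops to a single bond, while C8-C9 rises to a double bond and C7-C6 rises to a double bond. The six reacting atoms close a ring at the transition state, and its shape here is a boat. Written without labels, both sides are the same molecule, `C=CCCC(=C)[Si](C)(C)C`.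

What would one expect from that alone? The forecaster reasoned that the two sides differ only by a permutation of atoms, with the silyl group on the central carbon of an allyl unit in both. It expected any conformational difference between the minima to cancel. For the climb, the forecaster reasoned from the parent chair-shaped rearrangement and expected a boat to pay a penalty on top of it through eclipsing across the forming and breaking bonds. The forecaster thought that silicon on C9 would help the transition state only slightly. It expected the silyl group to press toward the other allyl unit in the boat, so that the boat barrier should stay close to that of the parent or stand slightly above it.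

Now we need energies, so we fix the convention: the level is ωB97M-V/def2-TZVP//B3LYP-D3(BJ)/def2-SVP in the gas phase and the energies are given in electronic energy, unless something else is named; a barrier is counted from the reactant at its lowest located minimum. On the balance between the two sides, the blind forecast of 0.0 kcal/mol for the reaction energy in electronic energy between the separate, relaxed molecules of the two sides at ωB97M-V/def2-TZVP//B3LYP-D3(BJ)/def2-SVP in the gas phase came out exactly right, which counts as a hit. For the height, the calculation gives a barrier of 46.3 kcal/mol in electronic energy above the reactant at its lowest located minimum at ωB97M-V/def2-TZVP//B3LYP-D3(BJ)/def2-SVP in the gas phase. On that height, the blind forecast of 41.0 kcal/mol for the barrier in electronic energy above the reactant at its lowest located minimum at ωB97M-V/def2-TZVP//B3LYP-D3(BJ)/def2-SVP in the gas phase came out 5.3 kcal/mol too low.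

From where do we count? The calculation also gives a barrier of 46.3 kcal/mol in electronic energy above the minimum at the reactant end of the path at ωB97M-V/def2-TZVP//B3LYP-D3(BJ)/def2-SVP in the gas phase.

Next we keep the geometry and change the level: the same saddle point gives a barrier in electronic energy above the reactant at its lowest located minimum in the gas phase of 39.4 kcal/mol at B3LYP-D3(BJ)/def2-SVP, 42.3 kcal/mol at PBE0-D3(BJ)/def2-SVP, 41.4 kcal/mol at PBE0-D3(BJ)/def2-TZVP and 46.3 kcal/mol at ωB97M-V/def2-TZVP. Against the geometry's own level, going from B3LYP-D3(BJ)/def2-SVP to PBE0-D3(BJ)/def2-SVP//B3LYP-D3(BJ)/def2-SVP, in electronic energy in the gas phase, raises the barrier by 2.9 kcal/mol. With the other basis set, going from B3LYP-D3(BJ)/def2-SVP to PBE0-D3(BJ)/def2-TZVP//B3LYP-D3(BJ)/def2-SVP, in electronic energy in the gas phase, raises the barrier by 2.0 kcal/mol.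

The media come at the end. The calculation finds that going from the gas phase to the SMD (solvation model based on density) continuum model of toluene at B3LYP-D3(BJ)/def2-SVP, in electronic energy, moves the barrier by 0.1 kcal/mol, which counts as about the same. For the other solvent it finds that going from the gas phase to the SMD (solvation model based on density) continuum model of acetonitrile at B3LYP-D3(BJ)/def2-SVP, in electronic energy, moves the barrier by 0.1 kcal/mol, which counts as about the same.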